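Take the reaction as drawn, and look at which groups sit on the reacting atoms: `CC(C)/[CH:6]=[S+:3]/[O-:2].C/[CH:5]=[CH:4]\C(F)(F)F>>CC(C)[C@H:6]1[S:3][O:2][C@@H:4](C(F)(F)F)[C@H:5]1C`. The step drawn here, read from left to right, is a 1,3-dipolar cycloaddition of a sulfine (a thiocarbonyl oxide) to an alkene.

What do you see on the left? The sulfine `CC(C)/[CH:6]=[S+:3]/[O-:2]` offers three reacting atoms in a row: C6, S3 and O2. C6 carries one hydrogen and an isopropyl group, and it is double-bonded to S3. S3 bears the formal positive charge, and O2, joined to it by a single bond, bears the formal negative charge. Now the alkene `C/[CH:5]=[CH:4]\C(F)(F)F`. Its double bond joins C5 and C4, each with one hydrogen. C5 carries a methyl group, C4 carries a trifluoromethyl group, and these two groups are drawn cis across the double bond.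

Which bonds must change? Two new bonds form. C6-C5 joins the carbon end of the sulfine to the carbon with the methyl group, and O2-C4 joins its oxygen end to the carbon with the trifluoromethyl group. C6-S3 drops to a single bond, and so does C5-C4. S3-O2 is drawn single on both sides of the arrow.

What shape does the saddle point have? There the reacting atoms form a ring of five atoms, and the transition state is endo.

And what is new in the product `CC(C)[C@H:6]1[S:3][O:2][C@@H:4](C(F)(F)F)[C@H:5]1C`? It has a saturated five-membered ring of carbon, sulfur and oxygen, and it has no formal charges. C6, C5 and C4 are each drawn as a stereocentre, and each keeps its own group and one hydrogen.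

Counted from the separated molecules: electronic energies, gas phase, geometries from B3LYP-D3(BJ)/def2-SVP throughout. The barrier of this step: 19.6 kcal/mol at B3LYP/def2-SVP; 8.9 kcal/mol at B3LYP-D3(BJ)/def2-SVP; the move, -10.7 kcal/mol. In its class, 423 steps computed alike, the same change comes to -10.3 kcal/mol in the median and to between -12.4 kcal/mol and -8.1 kcal/mol in eight of ten: this step lies inside that span. In eight of ten or more of these steps the class's median, added to the barrier at B3LYP/def2-SVP, gave the barrier at B3LYP-D3(BJ)/def2-SVP to within 2.2 kcal/mol: on a next step of the class computed alike allow for that much. For this step the sum is 9.3 kcal/mol and the barrier at B3LYP-D3(BJ)/def2-SVP 8.9 kcal/mol: 0.4 kcal/mol apart, within the allowance. Oxidised sulfur needs a larger basis than def2-SVP. B3LYP-D3(BJ)/def2-SVP puts this step's barrier too low: on the same geometries ωB97M-V/def2-TZVP gives 21.3 kcal/mol.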